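In `CC(=O)O[C:4]1=[CH:7][CH:6]=[C:8](C)[CH2:3][S:1](=O)(=O)[CH2:2]1>>CC(=O)O[C:4](/[CH:7]=[CH:6]\[C:8](C)=[CH2:3])=[CH2:2].O=[S:1]=O`, the sulfur S1 carries two oxygens and stands between the methylene carbons C2 and C3. The ring of the reactant has seven members. C2 is joined to C4, which bears the acetoxy group, and C3 is joined to C8, which bears the methyl group. C7 and C6 link C4 to C8.

Which bonds change? C3-S1 and C2-S1 break, and sulfur dioxide leaves with both of its oxygens. C3-C8 rises to a double bond, C4-C2 rises to a double bond, and C6-C7 rises to a double bond. C8-C6 drops to a single bond, and C7-C4 drops to a single bond. The step drawn here, read from left to right, is a cheletropic loss of sulfur dioxide from a 2,7-dihydrothiepine 1,1-dioxide to a hexa-1,3,5-triene whose middle double bond is cis along the chain.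

How high is the saddle point above the reactant, and does the answer stay one number when the kind of energy changes? Energies are given in electronic energy at ωB97M-V/def2-TZVP//B3LYP-D3(BJ)/def2-SVP in the gas phase, unless something else is named, and a barrier is counted from the reactant at its lowest located minimum. On that footing, the climb comes out as a 35.8 kcal/mol barrier at ωB97M-V/def2-TZVP//B3LYP-D3(BJ)/def2-SVP in the gas phase, in electronic energy, above the reactant at its lowest located minimum.

Which number belongs to each further kind of energy? Zero-point energy comes next, with a 33.2 kcal/mol barrier at ωB97M-V/def2-TZVP//B3LYP-D3(BJ)/def2-SVP in the gas phase, in electronic energy with zero-point energy, above the reactant at its lowest located minimum. Enthalpy stands at a 33.6 kcal/mol barrier at ωB97M-V/def2-TZVP//B3LYP-D3(BJ)/def2-SVP in the gas phase, in enthalpy, above the reactant at its lowest located minimum. Free energy brings a 32.5 kcal/mol barrier at ωB97M-V/def2-TZVP//B3LYP-D3(BJ)/def2-SVP in the gas phase, in free energy (harmonic, 1 atm), above the reactant at its lowest located minimum.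

How are the soft vibrations handled? The treatment of low modes after Grimme gives each vibration an entropy between that of a harmonic oscillator and that of a free rotor, the softer the vibration, the closer to the rotor, and it leaves zero-point energy and enthalpy harmonic. Under that treatment the step has a 32.5 kcal/mol barrier at ωB97M-V/def2-TZVP//B3LYP-D3(BJ)/def2-SVP in the gas phase, in free energy (low modes after Grimme, 1 atm), above the reactant at its lowest located minimum.

What does the standard state do? The harmonic treatment at the other standard state gives a 32.5 kcal/mol barrier at ωB97M-V/def2-TZVP//B3LYP-D3(BJ)/def2-SVP in the gas phase, in free energy (harmonic, 1 M), above the reactant at its lowest located minimum. Low modes after Grimme at that state give a 32.5 kcal/mol barrier at ωB97M-V/def2-TZVP//B3LYP-D3(BJ)/def2-SVP in the gas phase, in free energy (low modes after Grimme, 1 M), above the reactant at its lowest located minimum.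

From where is the barrier counted? Each figure so far shares one zero. The end of the path itself is a zero of its own, and there the calculation has a 35.8 kcal/mol barrier at ωB97M-V/def2-TZVP//B3LYP-D3(BJ)/def2-SVP in the gas phase, in electronic energy, above the minimum at the reactant end of the path.

Where does the step lead? The step carries a reaction energy of 10.9 kcal/mol at B3LYP-D3(BJ)/def2-SVP in the gas phase, in electronic energy, between the minima at the two ends of the path. The step also carries a reaction energy of 21.2 kcal/mol at ωB97M-V/def2-TZVP//B3LYP-D3(BJ)/def2-SVP in the gas phase, in electronic energy, between the minima at the two ends of the path.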